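Let's start with what sits on the reacting atoms in the reaction as drawn: `CC(=O)/[CH:4]=[N+:3](\C)[CH2-:7].CO[C:5](C)=[CH2:9]>>CO[C@:5]1(C)[CH2:7][N:3](C)[C@H:4](C(C)=O)[CH2:9]1`. On one side you have a chain of three atoms, C4, N3 and C7. C4 carries an acetyl group and one hydrogen, and it is double-bonded to N3. N3 carries a methyl group and a formal positive charge, and C7 is a bare methylene end with a formal negative charge. On the other side you have an alkene. C5 carries a methoxy group and a methyl group, and C9 is a bare methylene end.

As drawn, from left to right, this step is a 1,3-dipolar cycloaddition of an azomethine ylide to an alkene.

Which bonds must change? You can read that off the drawing: C4-C9 forms, C7-C5 forms, and C9-C5 and N3-C4 each drop to a single bond. The product holds a five-membered ring with one nitrogen in it.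

What would you predict with only these structures in front of you? The forecaster reasoned that the acetyl group would pull electron density from C4. It expected C7 to be the nucleophilic end of the ylide. It expected the methoxy oxygen to push density onto C9, which would leave C5 the electrophilic carbon. The forecaster concluded that these matched ends should make the climb an easy one.

And the energy of the whole step? The forecaster reasoned that two new sigma bonds would replace one pi bond of the alkene and the weak pi bonding of the ylide. It expected the charge separation of the ylide to be quenched as well. Lost conjugation at the acetyl group and the closing of the ring should temper this only slightly. The forecaster concluded that the step should run strongly downhill.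

Now for the calculation: what follows is electronic energy at ωB97M-V/def2-TZVP on geometries from B3LYP-D3(BJ)/def2-SVP in the gas phase, with each barrier counted from the separated molecules, wherever nothing else is named.

So how high is the climb? On the geometries optimised at B3LYP-D3(BJ)/def2-SVP, the saddle point's and those of the minima on both sides, the barrier in electronic energy above the separated molecules in the gas phase comes to 8.3 kcal/mol at B3LYP-D3(BJ)/def2-SVP, 10.9 kcal/mol at M06-2X/6-311+G(d,p), 7.1 kcal/mol at PBE0-D3(BJ)/def2-SVP and 12.3 kcal/mol at ωB97M-V/def2-TZVP. The blind forecast of 11.0 kcal/mol for the barrier in electronic energy above the separated molecules at ωB97M-V/def2-TZVP//B3LYP-D3(BJ)/def2-SVP in the gas phase was 1.3 kcal/mol too low, which counts as a hit.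

Take the first of those four as your reference. Against it, going from B3LYP-D3(BJ)/def2-SVP to M06-2X/6-311+G(d,p)//B3LYP-D3(BJ)/def2-SVP, in electronic energy in the gas phase, raises the barrier, counted from the separated molecules, by 2.6 kcal/mol. In the other direction, going from B3LYP-D3(BJ)/def2-SVP to PBE0-D3(BJ)/def2-SVP//B3LYP-D3(BJ)/def2-SVP, in electronic energy in the gas phase, lowers the barrier, counted from the separated molecules, by 1.2 kcal/mol.

What happens once a continuum surrounds the molecules? Going from the gas phase to a conductor-like polarizable continuum model of acetonitrile at B3LYP-D3(BJ)/def2-SVP, in electronic energy, raises the barrier, counted from the separated molecules, by 3.0 kcal/mol. Alongside that, going from the gas phase to the SMD (solvation model based on density) continuum model of acetonitrile at B3LYP-D3(BJ)/def2-SVP, in electronic energy, raises the barrier, counted from the separated molecules, by 2.6 kcal/mol. Next, going from the gas phase to a conductor-like polarizable continuum model of toluene at B3LYP-D3(BJ)/def2-SVP, in electronic energy, raises the barrier, counted from the separated molecules, by 1.6 kcal/mol. Finally, going from the gas phase to the SMD (solvation model based on density) continuum model of toluene at B3LYP-D3(BJ)/def2-SVP, in electronic energy, raises the barrier, counted from the separated molecules, by 1.6 kcal/mol.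

Where does the step lead? The path ends with a reaction energy of -44.2 kcal/mol in electronic energy between the minima at the two ends of the path at ωB97M-V/def2-TZVP//B3LYP-D3(BJ)/def2-SVP in the gas phase. The same path carries a reaction energy of -32.9 kcal/mol in electronic energy between the minima at the two ends of the path at B3LYP-D3(BJ)/def2-SVP in the gas phase. The step also has a reaction energy of -55.6 kcal/mol in electronic energy between the separate, relaxed molecules of the two sides at ωB97M-V/def2-TZVP//B3LYP-D3(BJ)/def2-SVP in the gas phase. The blind forecast of -44.0 kcal/mol for the reaction energy in electronic energy between the separate, relaxed molecules of the two sides at ωB97M-V/def2-TZVP//B3LYP-D3(BJ)/def2-SVP in the gas phase was 11.6 kcal/mol too high.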